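Which groups sit on the reacting atoms of `[BH3-:4][NH3+:3].CC(=O)OCC/[CH:6]=[N:2]/C>>[BH2:4][NH2:3].CC(=O)OCC[CH2:6][NH:2]C`? In the amine borane, B4 carries H4 and two further hydrogens, and N3 carries H3 and two further hydrogens. B4 and N3 are joined by a single bond, with a formal negative charge on B4 and a formal positive charge on N3. In the imine, C6 carries one hydrogen and a methylene group, the start of a two-carbon chain that ends at the oxygen of an acetate ester. N2 carries a methyl group, and C6 and N2 are joined by a double bond.

The step drawn here, read from left to right, is a transfer of two hydrogens from an amine borane to an imine.

Which bonds change between these atoms? H3-N3 and B4-H4 break. H3-N2 and H4-C6 form, and C6-N2 drops to a single bond.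

What is new in the products? N2 now bears the former H3 beside its methyl group, and C6 bears the former H4 beside its original hydrogen, as a methylene carbon. B4 and N3 each bear two hydrogens, and their formal charges are gone.

Barriers from the separated molecules, in electronic energy, in the gas phase, on geometries optimised at B3LYP-D3(BJ)/def2-SVP. +1.6 kcal/mol: by so much this step's barrier moves from M06-2X/def2-TZVP, 9.7 kcal/mol, to ωB97M-V/def2-TZVP, 11.3 kcal/mol. Eight of ten of the 73 steps of its class computed alike show a move between +1.0 kcal/mol and +2.2 kcal/mol, with a median of +1.6 kcal/mol: this step lies inside that span. The barrier at ωB97M-V/def2-TZVP of a next step computed alike is estimated by its barrier at M06-2X/def2-TZVP with the class's median added, give or take 0.6 kcal/mol: of the steps counted, eight of ten or more bear that out. With nothing added this step's barriers at M06-2X/def2-TZVP and at ωB97M-V/def2-TZVP lie 1.6 kcal/mol apart; adding the median gives 11.3 kcal/mol and leaves 0.0 kcal/mol: within the allowance. This step is itself among the 73 steps counted.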